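`O=C(c1cccc(Cl)c1)[N:1]1[CH:5]=[CH:2][CH2:7]1`

One group differs, and I start there. The carbonyl carbon on N1 carries a 3-chlorophenyl group in one member and a trifluoromethyl group in the other. Nothing else changes. I write out the 3-chlorophenyl member: `O=C(c1cccc(Cl)c1)[N:1]1[CH:5]=[CH:2][CH2:7]1>>O=C(c1cccc(Cl)c1)/[N:1]=[CH:5]/[CH:2]=[CH2:7]`. The trifluoromethyl member starts from `O=C(N1C=CC1)C(F)(F)F`.

Now I read the drawing. The ring has four atoms: N1, C5, C2 and C7. N1-C7 breaks, and the ring opens to a chain. N1-C5 rises to a double bond. C2-C7 rises to a double bond. C5-C2 drops to a single bond.

Where does the varied group sit? N1 is a reacting atom. The carbonyl carbon is its neighbour and takes part in none of these bond changes. The varied group sits on that carbonyl carbon, two bonds from N1. I place it further off, beyond the neighbour of a reacting atom.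

That leaves my questions. What does a group in this position do to the barrier? How long is N1-C7 at each saddle point? What charge sits on each end of that bond? Where does each step end?

I take the barrier now. Unless something else is named, barriers are counted from the reactant at its lowest located minimum and given in electronic energy, in the gas phase, at ωB97M-V/def2-TZVP//B3LYP-D3(BJ)/def2-SVP. Going from the 3-chlorophenyl member to the trifluoromethyl member raises the barrier in electronic energy above the reactant at its lowest located minimum at ωB97M-V/def2-TZVP//B3LYP-D3(BJ)/def2-SVP in the gas phase by 1.6 kcal/mol, from 36.0 kcal/mol to 37.6 kcal/mol.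

Next I look inside each saddle point. N1 carries the acyl group. The bond to ask about is N1-C7, the one that breaks at N1. I want its length in each member, then the charges on its two atoms. The bond orders are of Wiberg's kind, in the IAO basis and the charges are IAO charges, at B3LYP-D3(BJ)/def2-SVP. I set the two saddle points side by side: the two members are about the same in the N1-C7 distance, the charge on N1 and the charge on C7, all at the transition state. I place each saddle point on its path: the transition state is central in both members.

Now I go to the other end of the step. The products are the open chains `[CH2:7]=[CH:2]/[CH:5]=[N:1]/C(=O)c1cccc(Cl)c1` and `[CH2:7]=[CH:2]/[CH:5]=[N:1]/C(=O)C(F)(F)F`. Each runs from N1 through C5 and C2 to C7, with the acyl group on N1. I compare their energies: the reaction energy in electronic energy between the reactant and the product, each at its lowest located minimum at ωB97M-V/def2-TZVP//B3LYP-D3(BJ)/def2-SVP in the gas phase for the trifluoromethyl member, -8.4 kcal/mol, is higher than that for the 3-chlorophenyl member, -13.8 kcal/mol.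

I return to the barrier for one last look. The barrier in electronic energy above the reactant at its lowest located minimum at B3LYP-D3(BJ)/def2-SVP in the gas phase for the 3-chlorophenyl member, 34.4 kcal/mol, is lower than that for the trifluoromethyl member, 36.0 kcal/mol.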